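Two bonds have to form in `Cl[c:6]1o[cH:9][cH:2][cH:3]1.c1coc(C[CH:8]=[O:7])c1>>Cl[C@@:6]12O[C@@H:9]([CH:2]=[CH:3]1)[C@@H:8](Cc1ccco1)[O:7]2`: C9-C8 and C6-O7. No bond is drawn as breaking outright. Around the new bonds, C9-C2, C3-C6 and C8-O7 each drop to a single bond, and C2-C3 rises to a double bond. The step drawn here, read from left to right, is a hetero-Diels-Alder reaction of a diene with a heterodienophile.

Partner A is `Cl[c:6]1[cH:3][cH:2][cH:9]o1`, which bears C2, C3, C6 and C9, and partner B is `[O:7]=[CH:8]Cc1ccco1`, which bears O7 and C8. C6 carries the chlorine atom and is bonded to the ring oxygen, as is C9, which carries a hydrogen. C8 carries a hydrogen and a methylene group, and that group leads on to another ring of five atoms. What is open is how the two molecules meet: how long the new bonds are at the transition state, how far each has come, which partner gives electrons, and what all of it costs.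

Start with the geometry. The optimised transition state has 1.85 Å for C9-C8 and 2.03 Å for C6-O7 at the transition state. There the reacting atoms make up a ring of six atoms, and the arrangement is endo. The path ends with C9-C8 measuring 1.57 Å at the product end of the path and C6-O7 measuring 1.44 Å.

How far has each bond come? Bond orders are Wiberg bond orders in the IAO basis and charges are IAO charges, at B3LYP-D3(BJ)/def2-SVP. At the transition state the calculation finds a bond order of 0.60 for C9-C8 at the transition state and a bond order of 0.33 for C6-O7. Put as progress, C9-C8 has made 64% of its change in bond order, and C6-O7 has made 36% of its change in bond order. At the transition state, C6-O7 is less advanced than C9-C8. And the bonds that change their order? The transition state carries a bond order of 1.34 for C8-O7 at the transition state and a bond order of 1.62 for C2-C3. Where does this place it between the two ends? The two forming bonds have made 50% of their change in bond order on average, and the transition state is central. What shape has the path? The path runs in one stage, with a synchronicity of 0.73 at the transition state.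

Which partner gives electrons? In the calculation, partner A has given up 0.29 e of charge at the transition state, and partner B has taken up 0.29 e of charge at the transition state. What do the frontier orbitals say of the two possible pairings? The gap from the HOMO of partner B to the LUMO of partner A at B3LYP-D3(BJ)/def2-SVP, 6.4 eV, is larger than the gap from the HOMO of partner A to the LUMO of partner B at B3LYP-D3(BJ)/def2-SVP, 5.4 eV.

Now the energy. Energies are given in electronic energy at PBE0-D3(BJ)/def2-TZVP//B3LYP-D3(BJ)/def2-SVP in the gas phase and a barrier is counted from the separated molecules, unless something else is named. What does it take to bend each partner into shape? The electronic distortion energy of partner B at B3LYP-D3(BJ)/def2-SVP in the gas phase, 20.7 kcal/mol, is smaller than that of partner A, 28.5 kcal/mol. How do these costs and the attraction between the partners combine? The 28.5 kcal/mol of electronic energy to distort partner A, the 20.7 kcal/mol of electronic energy to distort partner B and the electronic interaction energy of -29.7 kcal/mol between them add up to the barrier of 19.5 kcal/mol in electronic energy above the separated molecules at B3LYP-D3(BJ)/def2-SVP in the gas phase.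

How high is the step, then? The climb comes out as a barrier of 18.2 kcal/mol in electronic energy above the separated molecules at PBE0-D3(BJ)/def2-TZVP//B3LYP-D3(BJ)/def2-SVP in the gas phase. Where does the step end? It closes on a -3.1 kcal/mol reaction energy in electronic energy between the separate, relaxed molecules of the two sides at PBE0-D3(BJ)/def2-TZVP//B3LYP-D3(BJ)/def2-SVP in the gas phase.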